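In `C[CH:6]ONC(C[C@@H](C[C@H](CN)O)N)=O.O=C([CH:8]=[CH2:3])OC>>C([C@H](CN)O)[C@@H](N)CC(=O)NO[C@H:6]([CH2:3][CH:8]C(OC)=O)C`, the radical carbon C6 of the substrate carries a methyl group and an oxygen atom, and that oxygen is bonded to an amide nitrogen. In the methyl acrylate, C3 is the unsubstituted methylene end of the alkene and C8 carries the ester group. As drawn, the step is an attack of a carbon radical on an alkene that carries an acceptor group. The new bond C6-C3 forms, C3-C8 falls to a single bond, and the drawn product has its radical centre on C8.

The forecaster reasoned that the oxygen on C6 would make the radical fairly nucleophilic. It expected the polar match with the acrylate to lower the barrier. The forecaster judged that the step should be clearly exothermic, so the transition state should come early with the new bond long. It thought that the flexible substrate would bind the ester carbonyl through its amine, hydroxyl and amide groups. It expected some of that binding to be lost at the transition state, which should raise the barrier.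

In the calculation, the two alkene carbons show a C3-C8 separation of 1.33 Å at the path's start and a C3-C8 distance of 1.35 Å in the transition state. The forming bond has C6-C3 of length 2.39 Å at the transition state. The forecast of 2.30 Å for C6-C3 proved 0.09 Å too short.

The energies come next. Behind coordinates and energies stands a neural network potential named OrbMol v2. The zero is the complex of both partners, with gas-phase electronic energy. The addition has a 2.1 kcal/mol barrier. The blind guess of 8.0 kcal/mol for the barrier came out 5.9 kcal/mol too high. For the whole step the computation returns a -32.2 kcal/mol reaction energy, between the two end minima. The optimised product has C6-C3 at 1.54 Å at the end of the path and a C3-C8 distance of 1.48 Å at the product end of the path. The start is one located arrangement of the partners, in one conformer, which need not be the lowest. The potential was trained to match ωB97M-V in def2-TZVPD.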